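`Clc1ccc([N:1]=[N+:7]=[N-:9])cc1.COC[C:4]#[CH:3]`

The bonds to make are N1-C4 and N9-C3, and the board carries them in the reaction as drawn: `Clc1ccc([N:1]=[N+:7]=[N-:9])cc1.COC[C:4]#[CH:3]>>COC[c:4]1[n:1](-c2ccc(Cl)cc2)[n:7][n:9][cH:3]1`. Neither bond exists on the left, and no bond is drawn as breaking. Let us read the left side slowly. The azide is a chain of three nitrogens: N1 carries the chlorophenyl ring, N7 in the middle carries the formal plus charge, and N9 at the outer end carries the formal minus charge. The alkyne is terminal: C3 carries its hydrogen, and C4 carries the methoxymethyl group, with the ether oxygen one carbon away from C4. Now the right side. N1 still holds the chlorophenyl ring and has C4 as a new neighbour, N9 has C3 as a new neighbour, and the three nitrogens and the two alkyne carbons make up one ring. The product holds a five-membered ring, and its drawing has no formal charges. N7-N9 and C4-C3 both stand inside that ring. The chlorine and the ether oxygen stay outside it.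

The step drawn here, read from left to right, is a 1,3-dipolar cycloaddition of an azide to an alkyne.

Two conventions go up on the board. For the energies: here the level is B3LYP-D3(BJ)/def2-SVP in the gas phase, energies are told in electronic energy and a barrier is measured from the complex of the two partners, save where something else is named. For the bonds: bond orders are Wiberg bond orders in the IAO basis and charges are IAO charges.

Now we walk the path from the reactant end, with our eyes on N1-C4 and N9-C3. At 4% of the stretch of the path in which the bonds change, the electronic energy at B3LYP-D3(BJ)/def2-SVP in the gas phase is 11.5 kcal/mol above the complex of the two partners, with N1-C4 at 2.49 Å (bond order 0.07), N9-C3 at 2.45 Å (0.09).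

How high is the top of the climb? The calculation puts it at a barrier of 17.7 kcal/mol in electronic energy above the complex of the two partners at B3LYP-D3(BJ)/def2-SVP in the gas phase. Beside it stands a barrier of 23.1 kcal/mol in electronic energy above the complex of the two partners at ωB97M-V/def2-TZVP//B3LYP-D3(BJ)/def2-SVP in the gas phase.

Where does the transition state lie on the stretch in which N1-C4 and N9-C3 change? 30% of the stretch of the path in which the bonds change lies before the transition state.

How far have the two forming bonds come there in bond order? The two forming bonds have made 23% of their change in bond order at the transition state, on average: by that measure (under 40% early, over 60% late) it is early; where it lies on the way, in per cent of the stretch, is another measure.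

The path runs in one stage.

We come back to N1-C4 and N9-C3. At 74% of the stretch of the path in which the bonds change, the electronic energy at B3LYP-D3(BJ)/def2-SVP in the gas phase is 19.5 kcal/mol below the complex of the two partners, with N1-C4 at 1.82 Å (bond order 0.82), N9-C3 at 1.51 Å (1.08). The path goes on beyond the point at 74% of that stretch: the energy there is still 47.1 kcal/mol above the minimum at the product end of the path. The calculation gives a -66.6 kcal/mol reaction energy in electronic energy between the minima at the two ends of the path at B3LYP-D3(BJ)/def2-SVP in the gas phase.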